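`COC[C@@H:9]1[CH:8]=[CH:1][CH2:6][O:7][S@:3]1=O>>COC/[CH:9]=[CH:8]/[CH:1]=[CH2:6].O=[S:3]=[O:7]`

`O=[S@:3]1[O:7][CH2:6][CH:1]=[CH:8][C@@H:9]1c1ccc(Br)cc1>>O=[S:3]=[O:7].Brc1ccc(/[CH:9]=[CH:8]/[CH:1]=[CH2:6])cc1`

One class holds both reactions shown: taken from left to right as drawn, either one is a retro-hetero-Diels-Alder loss of sulfur dioxide from a sultine to a diene.

The methoxymethyl member and the 4-bromophenyl member have the same six-membered ring on the left-hand side: C9, C8, C1, C6, O7 and S3 in sequence, with a double bond joining C8 and C1, and with S3 also double-bonded to an oxygen outside the ring. On the right-hand side of each reaction stand two molecules: an open-chain diene that contains C9, C8, C1 and C6, and sulfur dioxide, made up of S3, O7 and the oxygen outside the ring. Two bonds are gone: C9-S3 and C6-O7. C9-C8 rises to a double bond, C1-C6 rises to a double bond and O7-S3 rises to a double bond, while C8-C1 drops to a single bond. The changed group stands on C9, an atom whose bonds change, on both sides: on the left-hand side it is a ring substituent, on the right-hand side a substituent at one end of the diene. In the methoxymethyl member the atom attached to C9 is a methylene carbon bearing the methoxy oxygen; in the 4-bromophenyl member it is a carbon of a benzene ring, with bromine para to it.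

Neither the kind of energy nor the medium changes: each number is an electronic reaction energy in the gas phase; the structures of reactants and products were optimised once, at B3LYP-D3(BJ)/def2-SVP, and both levels use them; either member's reaction energy is a difference between the separate, relaxed molecules of the two sides: right-hand side less left-hand side; a difference of 1.0 kcal/mol or less is too close to call; above that, the lower reaction energy is the more negative or less positive one.

At B3LYP-D3(BJ)/def2-SVP the reaction energy of the methoxymethyl member is 15.2 kcal/mol and that of the 4-bromophenyl member 11.4 kcal/mol; the 4-bromophenyl member's reaction energy is the lower of the two, by 3.8 kcal/mol.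

At ωB97M-V/def2-TZVP, 8.7 kcal/mol is computed as the reaction energy of the methoxymethyl member, 6.2 kcal/mol as that of the 4-bromophenyl member; the difference comes to 2.5 kcal/mol, and the lower value belongs to the 4-bromophenyl member.

The difference, the 4-bromophenyl member's reaction energy less the methoxymethyl member's, is itself a reaction energy: that of a formal exchange, the 4-bromophenyl member's reaction run forwards and the methoxymethyl member's run backwards.

The methoxymethyl member's reaction energy shifts by -6.5 kcal/mol between B3LYP-D3(BJ)/def2-SVP and ωB97M-V/def2-TZVP; the 4-bromophenyl member's shifts by -5.2 kcal/mol; the difference was -3.8 kcal/mol and becomes -2.5 kcal/mol: a change of 1.3 kcal/mol.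

From 221 reactions of this class 240 pairs were formed and counted: signs aside, the median is 5.6 kcal/mol for a reaction energy's shift and 0.4 kcal/mol for a difference's change, and 1.4 kcal/mol bounds the change in eight pairs out of ten; of 132 pairs with a lower member at B3LYP-D3(BJ)/def2-SVP, that member is still the lower at ωB97M-V/def2-TZVP in 105, the other one in none, and the call is too close in 27; this pair was itself counted.

If a further pair from the class is to be judged, take the difference at ωB97M-V/def2-TZVP to be its value at B3LYP-D3(BJ)/def2-SVP: within 1.4 kcal/mol of that value eight times out of ten; of the 132 ranked pairs the ranking survives in 105; for a single reaction energy the median shift is 5.6 kcal/mol, two times the difference's 0.4 kcal/mol or more; the 1.4 kcal/mol reflects how the differences scatter, not how accurate either level is.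

The rule, applied to this pair, misses by 1.3 kcal/mol, within the 1.4 kcal/mol allowed; the ranking is the same both times: the 4-bromophenyl member lies lower at B3LYP-D3(BJ)/def2-SVP and at ωB97M-V/def2-TZVP.

How often such an estimate holds was counted on some computed cases of the class; for further cases it may hold less often.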